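Two drawn reactions with the same core: `COC(=O)C[NH+:4](CC(=O)OC)[BH3-:7].O=[C:8]=[O:5]>>COC(=O)C[N:4](CC(=O)OC)[BH2:7].O=[CH:8][OH:5]` and `CC(C)[NH+:4](C(C)C)[BH3-:7].O=[C:8]=[O:5]>>CC(C)[N:4](C(C)C)[BH2:7].O=[CH:8][OH:5]`. In both, N4 bears H4 and is bonded to B7, B7 bears H7, and carbon dioxide is the partner. The one change: N4 carries two (methoxycarbonyl)methyl groups in one drawing and two isopropyl groups in the other. The varied groups therefore sit on a reacting atom, one bond away from B7. H4-N4 and B7-H7 break, while H7-C8 and H4-O5 form.

The forecaster reasoned that two demands pull in opposite directions. Hydride transfer from B7 should gain from an electron-rich N4, and proton transfer from N4 should gain from withdrawing groups on it. The forecaster judged that hydride transfer would be the demanding part, and that electron donation into B7 would matter more than the acidity of H4. The isopropyl groups should act as alkyl donors and strengthen the hydride character on B7, while the ester-bearing groups should deplete it. The forecaster concluded that the isopropyl member would have the lower barrier, and that a gap of definite size would separate the two.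

Energies now: the level is ωB97M-V/def2-TZVP//B3LYP-D3(BJ)/def2-SVP in the gas phase and the energies are given in electronic energy, unless something else is named; a barrier is counted from the separated molecules. The blind forecast that the isopropyl member would have the lower barrier holds: the barrier in electronic energy above the separated molecules at ωB97M-V/def2-TZVP//B3LYP-D3(BJ)/def2-SVP in the gas phase for the isopropyl member, 22.1 kcal/mol, is lower than that for the (methoxycarbonyl)methyl member, 28.3 kcal/mol. On the size of the gap, the blind forecast of 2.5 kcal/mol for the gap by which the isopropyl member would lie below the other, both barriers taken in electronic energy above the separated molecules at ωB97M-V/def2-TZVP//B3LYP-D3(BJ)/def2-SVP in the gas phase, came out 3.7 kcal/mol too small. The barrier in electronic energy above the separated molecules at ωB97M-V/def2-TZVP//B3LYP-D3(BJ)/def2-SVP in the gas phase of the isopropyl member lies 6.2 kcal/mol below that of the (methoxycarbonyl)methyl member.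

Next, the transition states. Bond orders are Wiberg bond orders in the IAO basis and charges are IAO charges, at B3LYP-D3(BJ)/def2-SVP. The transition state is central in both members. The change sits on N4. The next bond to ask about is H4-N4. At the transition state of the isopropyl member, H4-O5 and H4-N4 are about equally far along. Now H7, between B7 and C8: at the transition state of the (methoxycarbonyl)methyl member, B7-H7 and H7-C8 are about equally far along, and B7-H7 and H7-C8 are about equally far along at the transition state of the isopropyl member. Setting the bonds of H7 beside those of H4, H7-C8 is further along than H4-N4 at the transition state of the isopropyl member, and at the transition state of the isopropyl member, B7-H7 is further along than H4-O5. Across both members, the two members are about the same in the mean share of their change in bond order that the four forming and breaking bonds have made, the charge on H4, the charge on N4 and the charge on H7, all at the transition state.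

How evenly do the four bonds change? The synchronicity at the transition state of the (methoxycarbonyl)methyl member, 0.95, is larger than that at the transition state of the isopropyl member, 0.87. And where does the step end? The reaction energy in electronic energy between the separate, relaxed molecules of the two sides at ωB97M-V/def2-TZVP//B3LYP-D3(BJ)/def2-SVP in the gas phase for the (methoxycarbonyl)methyl member, 1.7 kcal/mol, is higher than that for the isopropyl member, 0.2 kcal/mol.

Charges on the reacting atoms come next. The charge on B7 at the transition state of the (methoxycarbonyl)methyl member, -0.11 e, is more negative than that at the transition state of the isopropyl member, -0.08 e. Across the carbon dioxide unit, the charge on C8 at the transition state of the isopropyl member, 0.49 e, is more negative than that at the transition state of the (methoxycarbonyl)methyl member, 0.52 e, and the charge on O5 at the transition state of the (methoxycarbonyl)methyl member, -0.43 e, is more positive than that at the transition state of the isopropyl member, -0.48 e.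

Does the charge on O5 go along with the barrier here?

In this pair the lower barrier in electronic energy above the separated molecules at ωB97M-V/def2-TZVP//B3LYP-D3(BJ)/def2-SVP in the gas phase goes with the more negative charge on O5 at the transition state.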